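Start with the ring in which the bonds change: in `[CH2:5]=[S+:6][O-:1].C[C:7](C)=[CH:2]c1ncco1>>C[C:7]1(C)[O:1][S:6][CH2:5][C@@H:2]1c1ncco1`, the reacting atoms at the saddle point are C5, S6, O1, C7 and C2, a ring of five atoms. The step drawn here, read from left to right, is a 1,3-dipolar cycloaddition of a sulfine (a thiocarbonyl oxide) to an alkene. What do you have on the left? The sulfine `[CH2:5]=[S+:6][O-:1]` has a methylene end, C5, double-bonded to S6, and S6 carries O1; as drawn, S6 bears a formal plus charge and O1 a formal minus charge. Its partner `C[C:7](C)=[CH:2]c1ncco1` is an alkene with a double bond between C2 and C7. C7 carries two methyl groups. C2 carries one hydrogen and an oxazole ring, attached through the carbon between that ring's nitrogen and oxygen. Which bonds change? Two bonds form: C5-C2 joins the methylene end to C2, and O1-C7 joins the oxygen to C7. C5-S6 drops to a single bond, and so does C2-C7. And what do you get? The product `C[C:7]1(C)[O:1][S:6][CH2:5][C@@H:2]1c1ncco1` is new in one thing above all: an uncharged ring in which sulfur and oxygen stand side by side, with C7 now bearing O1 and C2 now bearing C5. Measured from the separated molecules, the two barriers share one level, B3LYP-D3(BJ)/def2-SVP in the gas phase, which also gave geometries and harmonic frequencies; in this class two molecules meet at the saddle point. The zero-point energy is the vibrational energy left at absolute zero; the saddle point's share less the starting point's is added to the electronic barrier. This step's barrier: 8.6 kcal/mol in electronic energy, 9.9 kcal/mol with zero-point energy; the correction is +1.3 kcal/mol. Four in five of 491 counted steps of the class show a correction from +1.3 kcal/mol to +1.8 kcal/mol, median +1.5 kcal/mol; this step's correction lies at the lower end of that range. With 1.5 kcal/mol added, the electronic barrier met the barrier with zero-point energy within 0.3 kcal/mol in at least four of five counted steps; the same serves for a further step of the class. Tried on this step: 8.6 kcal/mol and 1.5 kcal/mol add up to 10.1 kcal/mol; the calculation gives 9.9 kcal/mol: 0.2 kcal/mol off, inside the margin.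

How often such an estimate holds was counted on some computed cases of the class; for further cases it may hold less often.

The def2-SVP basis is too small for the bonds of oxidised sulfur. B3LYP-D3(BJ)/def2-SVP puts this step's electronic barrier too low: on the same geometries ωB97M-V/def2-TZVP gives 18.5 kcal/mol.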